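What sits at the reacting atoms of `[cH:5]1[cH:7][n:11][n:9][cH:1][n:4]1.CS[C:2](C)=[CH2:3]>>CS[C@:2]1(C)[C@@H:1]2[N:9]=[N:11][C@@H:7]([CH:5]=[N:4]2)[CH2:3]1`? The ring has six atoms: three are nitrogen and three are carbon. C1 stands between N9 and N4, while C7 stands between N11 and C5. In the alkene, C2 carries a methyl group and a methylthio group, and C3 is a bare methylene end. C7-C3 and C1-C2 are the two new bonds. In the product N9 and N11 are joined by a double bond, as are C5 and N4. The step drawn here, read from left to right, is a Diels-Alder reaction of an azine with an alkene.

How hard should this be? The forecaster reasoned that the nitrogen-rich ring would be the acceptor and that the alkene with its sulfur would be the donor. It reasoned that this match should lower the cost against an unactivated alkene. The forecaster expected the ring to give up its delocalization on the way, and it expected the two groups on C2 to add a cost at the forming C1-C2 bond. The forecaster reasoned that two new carbon-carbon single bonds would be paid for with one carbon-carbon pi bond and the delocalization of the ring. It expected the new azo and imine pi bonds to return part of that price. It expected the groups on C2 to trim the gain, and it expected the reaction to end downhill all the same.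

Which number deserves the name barrier? A convention has to come first: energies are given in electronic energy at ωB97M-V/def2-TZVP//B3LYP-D3(BJ)/def2-SVP in the gas phase, unless something else is named, and a barrier is counted from the separated molecules. On that count the saddle point stands at a barrier of 23.9 kcal/mol in electronic energy above the separated molecules at ωB97M-V/def2-TZVP//B3LYP-D3(BJ)/def2-SVP in the gas phase. The blind forecast of 23.0 kcal/mol for the barrier in electronic energy above the separated molecules at ωB97M-V/def2-TZVP//B3LYP-D3(BJ)/def2-SVP in the gas phase lies 0.9 kcal/mol under the calculated value and counts as a hit.

Do the vibrations of the nuclei matter to that figure? The calculation next yields a barrier of 25.3 kcal/mol in electronic energy with zero-point energy above the separated molecules at ωB97M-V/def2-TZVP//B3LYP-D3(BJ)/def2-SVP in the gas phase. Enthalpy brings a barrier of 24.5 kcal/mol in enthalpy above the separated molecules at ωB97M-V/def2-TZVP//B3LYP-D3(BJ)/def2-SVP in the gas phase. Then comes a barrier of 38.8 kcal/mol in free energy (harmonic, 1 atm) above the separated molecules at ωB97M-V/def2-TZVP//B3LYP-D3(BJ)/def2-SVP in the gas phase. The treatment of the low modes gives a barrier of 39.0 kcal/mol in free energy (low modes after Grimme, 1 atm) above the separated molecules at ωB97M-V/def2-TZVP//B3LYP-D3(BJ)/def2-SVP in the gas phase.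

What does the pressure of that reference state have to do with dissolved molecules? The standard state of a free energy for dissolved molecules is a concentration of a mole per litre, in place of a pressure of an atmosphere. On that footing the calculation arrives at a barrier of 36.9 kcal/mol in free energy (harmonic, 1 M) above the separated molecules at ωB97M-V/def2-TZVP//B3LYP-D3(BJ)/def2-SVP in the gas phase. The low modes treated after Grimme give a barrier of 37.1 kcal/mol in free energy (low modes after Grimme, 1 M) above the separated molecules at ωB97M-V/def2-TZVP//B3LYP-D3(BJ)/def2-SVP in the gas phase.

Are the separated molecules the right zero? The two partners also form a complex, and from there the saddle point stands at a barrier of 29.9 kcal/mol in electronic energy above the complex of the two partners at ωB97M-V/def2-TZVP//B3LYP-D3(BJ)/def2-SVP in the gas phase. Free energy from that same zero comes to a barrier of 32.9 kcal/mol in free energy (harmonic, 1 M) above the complex of the two partners at ωB97M-V/def2-TZVP//B3LYP-D3(BJ)/def2-SVP in the gas phase. Counted from the complex of the two partners the barrier in electronic energy at B3LYP-D3(BJ)/def2-SVP in the gas phase is 9.1 kcal/mol higher than counted from the separated molecules. The depth of the complex is no sharp number here: in a double-zeta basis close partners borrow each other's basis functions, and that lowers both the complex and the transition state by a few kcal/mol against the separated molecules.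

Where does the step lead? The calculation finds a reaction energy in electronic energy between the separate, relaxed molecules of the two sides at ωB97M-V/def2-TZVP//B3LYP-D3(BJ)/def2-SVP in the gas phase that comes to -14.3 kcal/mol. The blind forecast of -12.0 kcal/mol for the reaction energy in electronic energy between the separate, relaxed molecules of the two sides at ωB97M-V/def2-TZVP//B3LYP-D3(BJ)/def2-SVP in the gas phase lies 2.3 kcal/mol over the calculated value. The path itself has a reaction energy in electronic energy between the minima at the two ends of the path at ωB97M-V/def2-TZVP//B3LYP-D3(BJ)/def2-SVP in the gas phase that comes to -8.2 kcal/mol. The geometry level gives a reaction energy in electronic energy between the minima at the two ends of the path at B3LYP-D3(BJ)/def2-SVP in the gas phase that comes to -2.1 kcal/mol.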